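`CC(C)O[C:7]1=[C:6](Cl)[CH2:4][N:8]=[N:9][CH2:1]1`

What does this ring do as it gives off dinitrogen, and how high is the barrier of that step?

Take the groups on the ring: an isopropoxy group sits on C7, a chlorine atom sits on C6, and these two carbons are joined by the ring's carbon-carbon double bond: `CC(C)O[C:7]1=[C:6](Cl)[CH2:4][N:8]=[N:9][CH2:1]1>>CC(C)O[C:7]([C:6](Cl)=[CH2:4])=[CH2:1].[N:8]#[N:9]`. The step drawn here, read from left to right, is a retro-Diels-Alder loss of dinitrogen from a 3,6-dihydropyridazine to a diene.

The reactant `CC(C)O[C:7]1=[C:6](Cl)[CH2:4][N:8]=[N:9][CH2:1]1` has a six-membered ring, and its atoms run C7, C6, C4, N8, N9, C1 and back to C7. C6 and C7 bear no hydrogen. C4 and C1 are methylene carbons with two hydrogens each. C4 stands between C6 and N8, and C1 stands between C7 and N9. N8 and N9 are joined by a double bond, and each is bonded only to its two ring neighbours. The two sides of the ring differ: the methylene carbon C4 has the chlorine-bearing C6 as its neighbour, and the methylene carbon C1 has the oxygen-bearing C7 as its neighbour. The isopropoxy group is attached through its oxygen, and its own carbons take no part in the bond changes.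

Two bonds break: C4-N8 and C1-N9, one on each side of the nitrogen pair. That pair departs as dinitrogen, `[N:8]#[N:9]`, and N8-N9 rises to a triple bond. On the carbon side, C4-C6 rises to a double bond, C7-C1 rises to a double bond, and C6-C7 drops to a single bond. The ring is gone, and the diene `[CH2:4]=[C:6](Cl)[C:7](=[CH2:1])OC(C)C` has methylene ends at C4 and C1, with the chlorine on C6 and the isopropoxy group on C7.

Barriers from the reactant at its lowest located minimum, in electronic energy, in the gas phase, on geometries optimised at B3LYP-D3(BJ)/def2-SVP. Between M06-2X/def2-TZVP and ωB97M-V/def2-TZVP this step's barrier moves by +0.7 kcal/mol: from 12.8 kcal/mol to 13.5 kcal/mol. Of its class 326 steps are computed alike: for them that move has a median of +1.1 kcal/mol, and eight of ten lie between +0.9 kcal/mol and +1.5 kcal/mol: this step lies under the lower end of that span. What to allow for on a next step of this class computed alike: 0.4 kcal/mol around the barrier at M06-2X/def2-TZVP with the class's median added, as in eight of ten or more of these steps. Tried on this step: 13.9 kcal/mol expected, 13.5 kcal/mol found at ωB97M-V/def2-TZVP: off by 0.4 kcal/mol, inside the allowance.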